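A sceptic starts with what stands on the reacting atoms: `C[CH2:6][OH:3].C[C@H](C(F)F)[CH:7]=[O:9]>>C[CH:6]=[O:3].C[C@H](C(F)F)[CH2:7][OH:9]`. C6 carries a methyl group, the oxygen O3 with its hydrogen H3, and the hydrogen H6. C7 is an aldehyde carbon, double bonded to O9, and its neighbouring carbon bears a methyl group and a difluoromethyl group. As drawn, from left to right, this step is an uncatalysed transfer of two hydrogens from an alcohol to a carbonyl group.

What must change? H6 has to leave C6 and arrive at C7, and H3 has to leave O3 and arrive at O9. So two bonds form, H6-C7 and H3-O9, and two break, H6-C6 and O3-H3. In the same step C6-O3 rises to a double bond and C7-O9 drops to a single bond.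

Where do the structures come from? The saddle point and the minima on both sides were optimised at B3LYP-D3(BJ)/def2-SVP, and every other level is a single point on those structures. Two questions stay open: how high is the barrier, and how much does that figure depend on the level that delivers it? Here the level is B3LYP-D3(BJ)/def2-SVP in the gas phase, energies are told in electronic energy and a barrier is measured from the separated molecules, save where something else is named.

The starting figure for this step is a barrier of 18.0 kcal/mol at B3LYP-D3(BJ)/def2-SVP in the gas phase, in electronic energy, above the separated molecules. What do the single points say? One of them brings a barrier of 19.4 kcal/mol at PBE0-D3(BJ)/def2-TZVP//B3LYP-D3(BJ)/def2-SVP in the gas phase, in electronic energy, above the separated molecules. A second one brings a barrier of 25.2 kcal/mol at ωB97X-D/def2-TZVP//B3LYP-D3(BJ)/def2-SVP in the gas phase, in electronic energy, above the separated molecules. The third brings a barrier of 25.3 kcal/mol at M06-2X/6-311+G(d,p)//B3LYP-D3(BJ)/def2-SVP in the gas phase, in electronic energy, above the separated molecules.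

What about the two ends of the path, taken apart from the saddle point? Here the starting figure is a reaction energy of -3.9 kcal/mol at B3LYP-D3(BJ)/def2-SVP in the gas phase, in electronic energy, between the separate, relaxed molecules of the two sides. The single points, in the same order, begin with a reaction energy of -2.7 kcal/mol at PBE0-D3(BJ)/def2-TZVP//B3LYP-D3(BJ)/def2-SVP in the gas phase, in electronic energy, between the separate, relaxed molecules of the two sides. Next stands a reaction energy of -2.9 kcal/mol at ωB97X-D/def2-TZVP//B3LYP-D3(BJ)/def2-SVP in the gas phase, in electronic energy, between the separate, relaxed molecules of the two sides. The third entry is a reaction energy of -3.4 kcal/mol at M06-2X/6-311+G(d,p)//B3LYP-D3(BJ)/def2-SVP in the gas phase, in electronic energy, between the separate, relaxed molecules of the two sides.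

A careful reader still wants each barrier held directly against the starting figure, so how big is each gap? Take the levels once more in the same order. Set against B3LYP-D3(BJ)/def2-SVP, PBE0-D3(BJ)/def2-TZVP//B3LYP-D3(BJ)/def2-SVP raises the barrier, counted from the separated molecules, by 1.4 kcal/mol; both barriers are in electronic energy in the gas phase. Then comes the second single point: set against B3LYP-D3(BJ)/def2-SVP, ωB97X-D/def2-TZVP//B3LYP-D3(BJ)/def2-SVP raises the barrier, counted from the separated molecules, by 7.2 kcal/mol; both barriers are in electronic energy in the gas phase. And for the third, set against B3LYP-D3(BJ)/def2-SVP, M06-2X/6-311+G(d,p)//B3LYP-D3(BJ)/def2-SVP raises the barrier, counted from the separated molecules, by 7.3 kcal/mol; both barriers are in electronic energy in the gas phase.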